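What happens to the barrier of this hydrogen shift when a second kind of calculation takes the same geometries, and what do I allow for on a next step of its kind?

Start with the drawing, `C=[CH:6][CH:7]=[C:2]=O>>C=[C:6]=[CH:7][CH:2]=O`: a methylene end stands on C6 and an oxygen on C2, with C7 between them. This step is classed by the bonds that change in it: a carbon-hydrogen bond forms, a carbon-hydrogen bond breaks, a carbon-carbon single bond becomes a double bond and a carbon-carbon double bond becomes a single bond; the other members are steps that start from one molecule, taken from a public data set and computed anew, that share this pattern. The class takes in which changing bonds share an atom and leaves out all else in a structure; in size the members go up to 8 non-hydrogen atoms.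

The reactant is vinylketene, an open chain of four carbons ending in an oxygen. C6 carries three things: the methylene end through a double bond, H6, and C7 through a single bond. C7 carries one hydrogen of its own and is double-bonded to C2, and C2 is double-bonded to the oxygen, which gives the ketene unit of two cumulated double bonds. H6 is the one atom that changes its partner: it stands on C6 in the reactant and on C2 in the product, on either side of C7. The C6-H6 bond breaks and the C2-H6 bond forms. C7-C6 rises to a double bond, and C7-C2 drops to a single bond. At the saddle point the reacting atoms C2, C7, C6 and H6 form a ring of four atoms. What is new in the product is an aldehyde carbon and an allene: C2 now bears the former H6 and the oxygen, and C6 stands between two double bonds, one to the methylene end and one to C7.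

The geometries come from B3LYP-D3(BJ)/def2-SVP; the barriers, electronic energies in the gas phase, count from the minimum at the reactant end of the path. At B3LYP-D3(BJ)/def2-SVP this step's barrier is 67.0 kcal/mol, at ωB97M-V/def2-TZVP 70.4 kcal/mol: a move by +3.4 kcal/mol. In its class, 194 steps computed alike, the same change comes to +2.6 kcal/mol in the median and to between +1.6 kcal/mol and +4.5 kcal/mol in eight of ten: this step lies inside that span. The barrier at ωB97M-V/def2-TZVP of a next step computed alike is estimated by its barrier at B3LYP-D3(BJ)/def2-SVP with the class's median added, give or take 1.9 kcal/mol: eight of ten or more of the counted steps lay inside. Taken as it is, this step's barrier at B3LYP-D3(BJ)/def2-SVP misses the one at ωB97M-V/def2-TZVP by 3.4 kcal/mol; with the median added the sum reads 69.6 kcal/mol and misses by 0.8 kcal/mol: within the allowance. The 194 steps counted include this step.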